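`C=C/[CH:4]=[N+:9](/C)[O-:2].c1coc(C[C:5]#[CH:3])n1>>C=C[C@H:4]1[N:9](C)[O:2][C:5](Cc2ncco2)=[CH:3]1`

`C/[CH:4]=[N+:9](/C)[O-:2].c1coc(C[C:5]#[CH:3])n1>>C[C@@H:4]1[N:9](C)[O:2][C:5](Cc2ncco2)=[CH:3]1`

Each of the two reactions drawn here, read from left to right, is a 1,3-dipolar cycloaddition of a nitrone to an alkyne.

The vinyl member and the methyl member share one terminal alkyne: C3 carries hydrogen, and C5 carries a methylene link to an oxazole ring, joined at the ring carbon between its oxygen and nitrogen. Both members also share the nitrone core, in which C4 is double-bonded to N9, N9 bears a methyl group and a formal positive charge, and O2 bears a formal negative charge. In each reaction two new bonds form, C4-C3 and O2-C5, and none of the drawn bonds breaks. The C4-N9 double bond drops to a single bond, the C3-C5 triple bond becomes a double bond, and the formal charges on N9 and O2 disappear. The one group that is changed stands on C4: a vinyl group in the vinyl member, a methyl group in the methyl member. C4 is itself an atom that gains a bond, the new one to C3, and the changed group is attached directly to it. Each product is an isoxazoline, a five-membered ring of C4, N9, O2, C5 and C3, with N9 bonded to O2 and a double bond between C3 and C5. The methylene-linked oxazole remains on C5, the methyl group on N9, and the changed group on C4.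

Electronic energy and the gas phase hold for every barrier here; no structure is optimised anew for either level: the geometries are those of B3LYP-D3(BJ)/def2-SVP; both members' barriers are counted from the separated molecules; a gap is called only where it is larger than 1.0 kcal/mol.

At B3LYP/def2-SVP the calculation gives 16.6 kcal/mol for the vinyl member and 14.4 kcal/mol for the methyl member; between the two lies a gap of 2.2 kcal/mol, the methyl member being the lower.

For the vinyl member the barrier at B3LYP-D3(BJ)/def2-SVP is 9.5 kcal/mol, for the methyl member it is 6.2 kcal/mol, a gap of 3.3 kcal/mol with the methyl member as the lower.

The vinyl member's barrier moves by -7.1 kcal/mol from B3LYP/def2-SVP to B3LYP-D3(BJ)/def2-SVP, the methyl member's by -8.2 kcal/mol; the gap, the methyl member's barrier less the vinyl member's, goes from -2.2 kcal/mol to -3.3 kcal/mol: a move of 1.1 kcal/mol.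

For the 266 pairs counted in this class, which 274 reactions make up, 7.4 kcal/mol is the median size of a barrier's move and 0.6 kcal/mol that of a gap's; eight of ten gaps move by 1.1 kcal/mol or less; 181 of the pairs have a gap that is called at B3LYP/def2-SVP: at B3LYP-D3(BJ)/def2-SVP the order is kept in 157 of these, turned round in 2 and too close to call in 22; the count holds this pair too.

Should a further pair of this class come up, the estimate of the gap at B3LYP-D3(BJ)/def2-SVP is the gap at B3LYP/def2-SVP, to within 1.1 kcal/mol in eight cases of ten; against a gap's 0.6 kcal/mol, a barrier's own median move is 7.4 kcal/mol: twice as much or more; how true either level is lies outside these numbers.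

This pair's own move of the gap, 1.1 kcal/mol, lies within the 1.1 kcal/mol of eight in ten; the methyl member has the lower barrier at B3LYP/def2-SVP and at B3LYP-D3(BJ)/def2-SVP alike: the order holds.

How often such an estimate holds was counted on some computed cases of the class; for further cases it may hold less often.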